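Exam question: trace the following reaction along its path, from the two reactants to the ring that it closes, and state the barrier, the place of the transition state and the order of the bond changes: `CC[C:7]#[N+:3][O-:5].CS[C:9](C)=[CH2:8]>>CC[C:7]1=[N:3][O:5][C@@:9](C)(SC)[CH2:8]1`.

The ring of atoms in which the bonds change has five members: C7, N3 and O5 from `CC[C:7]#[N+:3][O-:5]`, C9 and C8 from `CS[C:9](C)=[CH2:8]`. As drawn, from left to right, this step is a 1,3-dipolar cycloaddition of a nitrile oxide to an alkene. In the nitrile oxide, C7 carries the ethyl group and is triply bonded to N3; N3 bears the formal positive charge, and O5, at the end of the chain, bears the formal negative charge. In the alkene, C9 carries a methyl group and the methylthio group, and C8 is the methylene end of the double bond. Two bonds form, C7-C8 and O5-C9, and they join the two ends of the three-atom unit to the two ends of the alkene. C8-C9 drops to a single bond. In `CC[C:7]1=[N:3][O:5][C@@:9](C)(SC)[CH2:8]1`, C7-N3 is drawn as a double bond, and C9 carries four different groups: the methyl group, the methylthio group, O5 and C8.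

In this answer, unless something else is named, barriers are counted from the complex of the two partners and given in electronic energy, in the gas phase, at B3LYP-D3(BJ)/def2-SVP. Likewise, bond orders are Wiberg bond orders in the IAO basis.

The atoms to watch are the pair C7 and C8 and the pair O5 and C9. 2% into the stretch of the path in which the bonds change, the electronic energy at B3LYP-D3(BJ)/def2-SVP in the gas phase stands at 10.9 kcal/mol above the complex of the two partners; C7-C8 is 2.51 Å long (bond order 0.07), O5-C9 is 2.77 Å long (0.04).

Where does the transition state lie? The transition state is reached at 26% of the stretch of the path in which the bonds change. How far have the bond changes come there? Judged by how far the bond changes have come at the transition state, 24% on average (under 40% early, over 60% late), the transition state is early; the per cent of the stretch says where it lies on the way, which is another measure. How high is it? The calculation finds a barrier of 15.8 kcal/mol at B3LYP-D3(BJ)/def2-SVP in the gas phase, in electronic energy, above the complex of the two partners. Beside it stands a barrier of 18.5 kcal/mol at ωB97M-V/def2-TZVP//B3LYP-D3(BJ)/def2-SVP in the gas phase, in electronic energy, above the complex of the two partners.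

Do C7-C8 and O5-C9 change together or one after the other? Along the path C7-C8 changes before O5-C9. At which points of the stretch does each of the two reach the middle of its change? C7-C8 is half changed at 36% of the stretch of the path in which the bonds change, and O5-C9 is half changed at 61% of that stretch. The path runs in one stage.

Look again at C7-C8 and O5-C9. 74% into the stretch of the path in which the bonds change, the electronic energy at B3LYP-D3(BJ)/def2-SVP in the gas phase stands at 11.8 kcal/mol below the complex of the two partners; C7-C8 is 1.57 Å long (bond order 0.93), O5-C9 is 2.01 Å long (0.58). From the point at 74% of that stretch the energy has 24.4 kcal/mol yet to fall to the minimum at the product end of the path. The step has a -36.2 kcal/mol reaction energy at B3LYP-D3(BJ)/def2-SVP in the gas phase, in electronic energy, between the minima at the two ends of the path. With the geometries unchanged, a better level, ωB97M-V/def2-TZVP, gives this step a reaction energy of -44.9 kcal/mol.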